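`[N-:6]=[N+:5]=[O:7].C[Si](C)(C)[C:9](C)=[CH2:8]>>C[Si](C)(C)[C@@:9]1(C)[O:7][N:5]=[N:6][CH2:8]1`

`[N-:6]=[N+:5]=[O:7].CC(=O)[C:9](C)=[CH2:8]>>CC(=O)[C@@:9]1(C)[O:7][N:5]=[N:6][CH2:8]1`

The pair shown is made of two reactions of a single class: each time, from left to right as drawn, a 1,3-dipolar cycloaddition of nitrous oxide to an alkene.

One group separates the two structures: C9 carries a trimethylsilyl group in the trimethylsilyl member and an acetyl group in the acetyl member. On the left-hand side of each reaction stand two separate molecules: nitrous oxide, with the atoms N6, N5 and O7 in a chain, and an alkene with the double bond C9-C8, in which C8 is a methylene end and C9 bears a methyl group beside the varied group. On the right-hand side stands one molecule, built on a ring of five atoms: C9, O7, N5, N6 and C8. That side has two bonds that the left-hand side lacks, O7-C9 and N6-C8. The double bond O7-N5 drops to a single bond, as does the double bond C9-C8. The formal charges on N5 and N6 are gone. The varied group sits directly on C9, an atom whose bonds change: on the left-hand side C9 is an alkene carbon, on the right-hand side a ring carbon bonded to O7 and C8. The atom attached to C9 is silicon in the trimethylsilyl member and the carbonyl carbon in the acetyl member; the rest of each group stands further off.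

Two reaction energies within 1.0 kcal/mol of each other are too close to call; otherwise the more negative one is named as the lower; structures are not part of the comparison: reactants and products are those optimised at B3LYP-D3(BJ)/def2-SVP for both levels; the reaction energies compared are electronic ones, for the gas phase; one definition serves both members: right-hand side less left-hand side, taken between the separate, relaxed molecules of the two sides.

At B3LYP-D3(BJ)/def2-SVP the reaction energy of the trimethylsilyl member is -8.2 kcal/mol and that of the acetyl member -6.3 kcal/mol: a difference of 1.9 kcal/mol, and the trimethylsilyl member lies lower.

The reaction energies at ωB97M-V/def2-TZVP are -12.1 kcal/mol (the trimethylsilyl member) and -11.3 kcal/mol (the acetyl member); the two differ by 0.8 kcal/mol: too close to call.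

On paper, the acetyl member's reaction forwards and the trimethylsilyl member's backwards add up to an exchange, whose energy is the acetyl member's reaction energy less the trimethylsilyl member's.

As the level changes, the trimethylsilyl member's reaction energy shifts by -3.9 kcal/mol, the acetyl member's by -5.0 kcal/mol: the difference goes from +1.9 kcal/mol to +0.8 kcal/mol, a change of 1.1 kcal/mol.

For this class the count runs over 245 pairs, which draw on 216 reactions: 0.6 kcal/mol is the median size of a difference's change, 4.7 kcal/mol that of a reaction energy's shift; in eight pairs out of ten the change is 1.0 kcal/mol or less; for the 179 pairs that can be ranked at B3LYP-D3(BJ)/def2-SVP, the ranking at ωB97M-V/def2-TZVP is the same in 163, reversed in none and too close to call in 16; the pairs counted for the class include this pair.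

For a pair of the class that was not counted, take the difference as it stands at B3LYP-D3(BJ)/def2-SVP and use that value at ωB97M-V/def2-TZVP: eight pairs out of ten stay within 1.0 kcal/mol; the ranking is kept in 163 of 179 ranked pairs; for a single reaction energy the median shift is 4.7 kcal/mol: at least twice a difference's 0.6 kcal/mol; whether either level is right in itself, these counts do not say.

In this pair the difference changes by 1.1 kcal/mol, outside the rule's 1.0 kcal/mol; the trimethylsilyl member lies lower at B3LYP-D3(BJ)/def2-SVP, while at ωB97M-V/def2-TZVP no lower member can be named.

How often such an estimate holds was counted on some computed cases of the class; for further cases it may hold less often.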